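A: Start from the drawing, `c1ccc(O/[CH:8]=[CH:7]/[CH2:2][O:5][CH:6]=[CH2:4])cc1`. O5 sits between two carbon arms. On one side it carries a vinyl group, C6 and the terminal methylene C4. On the other side it is bonded to the methylene C2, which continues through C7 to C8.

B: And C8 bears the phenoxy group, through the other oxygen. What does the product look like?

A: It is `c1ccc(O[C@H:8]([CH2:4][CH:6]=[O:5])[CH:7]=[CH2:2])cc1`. C4-C8 forms and O5-C2 breaks. C6-O5 rises to a double bond, the aldehyde, and C2-C7 rises to a double bond, a terminal alkene. C4-C6 drops to a single bond, and C7-C8 drops to a single bond.

B: The atoms C4, C6, O5, C2, C7 and C8 make up the ring at the saddle point, then.

A: Yes, a ring of six atoms, and its shape is a chair.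

B: What would one say from the structures alone?

A: The forecaster pictured a pericyclic shift that should run in a single continuous stage with no intermediate. The forecaster reasoned that such shifts tend to have breaking run ahead of forming. It reasoned that the phenoxy group on C8 could support positive character at the allyl end, so the carbon-oxygen bond should give way before the carbon-carbon bond closes.

B: And the height, and the place of the saddle point?

A: The forecaster thought the parent ether sets the scale, and it expected the oxygen substituent on C8 to take something off that barrier. The transition state was expected to be central.

B: Conventions before any value, please.

A: For the energies, barriers are counted from the minimum at the reactant end of the path; unless something else is named they are given in electronic energy, in the gas phase, at B3LYP-D3(BJ)/def2-SVP. For the bonds, by bond order is meant the Wiberg bond order in the IAO basis, by charge the IAO charge.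

B: Then walk the path. Where do O5-C2 and C4-C8 stand at a point on the reactant side?

A: Look at both distances across the ring: 23% into the stretch of the path in which the bonds change, the electronic energy at B3LYP-D3(BJ)/def2-SVP in the gas phase stands at 21.0 kcal/mol above the minimum at the reactant end of the path; C4-C8 is 2.57 Å long (bond order 0.12), O5-C2 is 1.78 Å long (0.62).

B: How high is the top?

A: The climb comes out as a 24.9 kcal/mol barrier in electronic energy above the minimum at the reactant end of the path at B3LYP-D3(BJ)/def2-SVP in the gas phase. On the same geometry, the second method gives a 30.9 kcal/mol barrier in electronic energy above the minimum at the reactant end of the path at ωB97M-V/def2-TZVP//B3LYP-D3(BJ)/def2-SVP in the gas phase.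

B: How did the blind value compare?

A: On the height, the blind forecast of 25.0 kcal/mol for the barrier in electronic energy above the minimum at the reactant end of the path at B3LYP-D3(BJ)/def2-SVP in the gas phase was 0.1 kcal/mol too high, which counts as a hit.

B: Where in the stretch is that top?

A: In the calculation, the transition state lies at 42% of the stretch of the path in which the bonds change. The blind forecast that the transition state would be central holds: judged by how far the bond changes have come, the transition state is central.

B: Now a point beyond the top. Watch the same two bonds and their bond orders.

A: There, 48% into the stretch of the path in which the bonds change, the electronic energy at B3LYP-D3(BJ)/def2-SVP in the gas phase stands at 24.4 kcal/mol above the minimum at the reactant end of the path; C4-C8 is 2.34 Å long (bond order 0.36), O5-C2 is 2.09 Å long (0.28).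

B: Which of the two reaches its midpoint of change where?

A: For the breaking bond, O5-C2 is half changed at 34% of the stretch of the path in which the bonds change. For the forming one, C4-C8 is half changed at 59% of that stretch.

B: The sequence, then?

A: As to the sequence, the blind forecast that O5-C2 would change before C4-C8 along the path holds: along the path O5-C2 changes before C4-C8.

B: Does the profile show anything besides the one climb and descent?

A: Regarding the profile's form, the forecast that the path would run in one stage holds: the path has a single stage.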